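Student: Here is the step, `C[C:7]1(C)[CH:9]=[CH:2][CH:8]=[C:5](c2cc(F)cc(F)c2)[S:1]1>>C[C:7](C)=[CH:9]/[CH:2]=[CH:8]\[C:5](c1cc(F)cc(F)c1)=[S:1]`: which bonds have to be made and broken, and between which atoms?

Tutor: Start with S1-C7, the bond that has to break; no pair of atoms that is unbonded on the left is joined on the right. The step drawn here, read from left to right, is a six-electron ring opening of a 2H-thiopyran, in which the bond from sulfur to the saturated ring carbon breaks, to an open-chain thiocarbonyl compound with a cis middle double bond.

The reactant is a six-membered ring of one sulfur atom and five carbon atoms. On the left, C9-C2 and C8-C5 are drawn as double bonds, and S1 is joined by single bonds to C5 and C7. C7 is the saturated ring carbon, and it carries two methyl groups. C5 carries a phenyl ring with a fluorine atom at each meta position. C9, C2 and C8 carry one hydrogen each.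

The product is an isomer of the reactant, an open chain that runs from C7 through C9, C2, C8 and C5 to S1. S1 is now its terminal atom, bonded to C5 alone. S1-C5 rises to a double bond, and this is the thiocarbonyl group. C7-C9 rises to a double bond, which places the two methyl groups on a chain-end alkene carbon. C2-C8 rises to a double bond, the cis middle one, with C9 and C5 on the same side of it. C9-C2 drops to a single bond. C8-C5 drops to a single bond, and it links the thiocarbonyl carbon to the chain.

A single level serves throughout, B3LYP-D3(BJ)/def2-SVP in the gas phase, for geometries and harmonic frequencies too; throughout this class one molecule becomes another; the two reaction energies told here are taken between the reactant and the product, each at its lowest located minimum, as the product side's energy less the reactant side's. For this step the calculation gives a reaction energy of 14.0 kcal/mol in electronic energy and of 13.1 kcal/mol with zero-point energy: its correction is -0.9 kcal/mol. Zero-point energy is what vibrations hold even at absolute zero; the number of molecules stays the same, so no free motion is traded for vibration: the correction comes from vibrations that have grown stiffer or softer. Leaving the class aside and counting all 14,077 computed steps in which one molecule becomes another, none larger than 26 non-hydrogen atoms, the corrections have their median at 0.0 kcal/mol; -0.9 kcal/mol to +1.8 kcal/mol holds four in five; a step of an unknown class can go by its electronic reaction energy alone, give or take 1.8 kcal/mol. -1.0 kcal/mol is the median correction of 290 counted steps of this one class; four in five of them lie from -1.2 kcal/mol to -0.8 kcal/mol; this step's own correction lies inside that range. On a further step of the class the estimate of the reaction energy with zero-point energy is its electronic reaction energy less 1.0 kcal/mol, give or take 0.2 kcal/mol, that range's farthest reach from its median; it is the correction's spread that the margin measures: how accurate the reaction energy is at this level is another matter. Here the rule by the count of molecules leaves 14.0 kcal/mol as it stands, and the calculation gives 13.1 kcal/mol: a gap of 0.9 kcal/mol, inside that rule's margin of 1.8 kcal/mol. By the class's rule the estimate is 14.0 kcal/mol less 1.0 kcal/mol, or 13.0 kcal/mol: a gap of 0.1 kcal/mol to the computed 13.1 kcal/mol, inside that rule's margin of 0.2 kcal/mol; on this step the class's rule is the closer of the two.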